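How close can somebody come to the barrier and the transition state of this step from the structures alone?

Let us begin with what the forecaster had in front of it. It saw the structures, the bonds that change, the level and the medium, and it saw no number of the calculation. Here is the same view. The step as drawn is `Fc1ccccc1[CH2:3][OH:9].CC(C)[CH:7]=[O:5]>>Fc1ccccc1[CH:3]=[O:9].CC(C)[CH2:7][OH:5]`. As drawn, from left to right, this step is an uncatalysed transfer of two hydrogens from an alcohol to a carbonyl group. Partner A is `[OH:9][CH2:3]c1ccccc1F`, which bears H3, C3, H9 and O9, and partner B is `CC(C)[CH:7]=[O:5]`, which bears O5 and C7.

Read the drawing slowly. C3 carries the fluorinated ring, the oxygen O9 and the hydrogen H3, and H9 sits on O9. C7 carries the isopropyl group and is doubly bonded to O5. Two bonds form, H3-C7 and H9-O5, and two break, H3-C3 and O9-H9. C3-O9 rises to a double bond, and C7-O5 drops to a single bond. Those are the drawn facts. Any energy, any length and any bond order lay out of the forecaster's sight, and each had to be reasoned toward.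

The forecaster reasoned that H3 would travel as a hydride from C3 to C7, while H9 would move as a proton from O9 to O5. It reasoned that both transfers would run through one cyclic arrangement of the reacting atoms. The forecaster noted that no metal or acid would be there to polarise the carbonyl group. It reasoned that two strong bonds would have to stretch at once and that the cyclic array would add a cost of its own. From these costs it guessed a figure for the barrier above the complex of the two partners. The forecaster expected the gain of conjugation at C3 to leave the reaction roughly balanced or mildly downhill. It concluded that the transition state should be central. It pictured a nearly symmetric arrangement around H3, and it guessed a length for H3-C3 and a length for H3-C7.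

Now we leave the reasoning and go to the calculation. What follows is electronic energy at ωB97M-V/def2-TZVP on geometries from B3LYP-D3(BJ)/def2-SVP in the gas phase wherever nothing else is named, with each barrier counted from the complex of the two partners. Take the barrier, which is the question the student asked about in the plainest form: on the geometries optimised at B3LYP-D3(BJ)/def2-SVP, the saddle point's and those of the minima on both sides, the barrier in electronic energy above the complex of the two partners in the gas phase comes to 27.7 kcal/mol at B3LYP-D3(BJ)/def2-SVP, 30.8 kcal/mol at B3LYP/6-31G(d), 30.2 kcal/mol at B3LYP-D3(BJ)/def2-TZVP, 32.4 kcal/mol at M06-2X/def2-TZVP and 34.3 kcal/mol at ωB97M-V/def2-TZVP. The blind forecast of 31.0 kcal/mol for the barrier in electronic energy above the complex of the two partners at ωB97M-V/def2-TZVP//B3LYP-D3(BJ)/def2-SVP in the gas phase was 3.3 kcal/mol too low.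

Next we look at the hydrogen in flight. On the side it leaves, the path has H3-C3 measuring 1.11 Å at the reactant end of the path and H3-C3 measuring 1.35 Å at the transition state. The forecast of 1.35 Å for H3-C3 was exactly right, which counts as a hit. On the side it reaches, the path has H3-C7 measuring 1.11 Å at the product end of the path and H3-C7 measuring 1.35 Å at the transition state. The forecast of 1.40 Å for H3-C7 was 0.05 Å too long, which counts as a hit.

Then comes the second hydrogen, H9, with O9-H9 measuring 0.97 Å at the reactant end of the path and O9-H9 measuring 1.18 Å at the transition state. Its new partner O5 appears with H9-O5 measuring 0.97 Å at the product end of the path and H9-O5 measuring 1.20 Å at the transition state.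

To go beyond lengths we need a scale for bonds and atoms, and here it is: the charges are IAO charges and the bond orders are of Wiberg's kind, in the IAO basis, at B3LYP-D3(BJ)/def2-SVP. The charges on the carbonyl group come with 0.29 e on C7 at the reactant end of the path and 0.14 e on C7 at the transition state. For its oxygen the pair is -0.38 e on O5 at the reactant end of the path and -0.48 e on O5 at the transition state.

Now compare the bonds across the saddle point, one pair at a time. The bond order of H3-C3 at the transition state, 0.46, and that of O9-H9, 0.45, are about the same. The bond order of H3-C7 at the transition state, 0.46, and that of H9-O5, 0.42, are about the same. The two carbon-oxygen bonds in play show a C3-O9 bond order of 1.29 at the transition state and a C7-O5 bond order of 1.32.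

How far has everything come by that point? On average the four forming and breaking bonds stand at 48% of their change in bond order, and the set of changes has a synchronicity of 0.98 at the transition state. H3-C7, H9-O5, H3-C3 and O9-H9 are about equally far along at the transition state, and the path runs in one stage. The blind forecast that the transition state would be central holds: the saddle point is central.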